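What sits on the reacting atoms in `[CH:4]#[N+:5][S-:1].C=CCOC(=O)[CH:7]=[CH2:9]>>C=CCOC(=O)[C@@H:7]1[S:1][N:5]=[CH:4][CH2:9]1`? C7 carries the ester group and one hydrogen, and C9 is a methylene end with nothing else on it. C4 carries one hydrogen and a triple bond to N5. S1 hangs on N5, which bears the formal positive charge, while S1 bears the formal negative one. As drawn, from left to right, this step is a 1,3-dipolar cycloaddition of a nitrile sulfide to an alkene. Partner A is `[CH:4]#[N+:5][S-:1]`, which bears S1, C4 and N5, and partner B is `C=CCOC(=O)[CH:7]=[CH2:9]`, which bears C7 and C9.

Which bonds have to change? Two bonds form, C4-C9 and S1-C7. C4-N5 drops to a double bond, and C9-C7 drops to a single bond. The product is drawn with a five-membered ring.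

From the structures alone, the forecaster reasoned that the ester should polarise the alkene. It expected C4 to attack the unsubstituted C9, and that C4-C9 should be the bond further along at the transition state. The forecaster expected large, soft sulfur to reach C7 from a greater distance, and that S1-C7 should stay long in absolute terms. The forecaster judged the dipole reactive and thought the ester should bring the barrier down. Loss of the dipole's linearity should still cost some energy, so a barrier should remain.

What does the saddle point look like? The optimised structure has 2.24 Å for C4-C9 and 2.89 Å for S1-C7 at the transition state. For the carbon-carbon distance, the forecast of 2.20 Å for C4-C9 came out 0.04 Å too short, which counts as a hit. The forecast of 2.60 Å for S1-C7 came out 0.29 Å too short.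

Distances alone leave a question open: how far has each bond come? Charges are IAO charges and bond orders are Wiberg bond orders in the IAO basis, at B3LYP-D3(BJ)/def2-SVP. C4-C9 has covered 27% of the way to its product bond order at the transition state, and S1-C7 has covered 20% of the way to its product bond order. The blind forecast that C4-C9 would be further along than S1-C7 at the transition state has the numbers leaning in its favour: they put C4-C9 ahead, though not by enough on every measure for a firm call. Of the bonds already present in the reactants, the calculation has a C4-N5 bond order of 2.24 at the transition state and a C9-C7 bond order of 1.65. The two forming bonds have made 23% of their change in bond order on average, and the saddle point is early. Along the path itself, the path has a single stage.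

Which partner gives electrons? Partner A has given up 0.06 e of charge at the transition state, and partner B has taken up 0.06 e of charge at the transition state.

What remains to be known is the energy. Energies are given in electronic energy at ωB97M-V/def2-TZVP//B3LYP-D3(BJ)/def2-SVP in the gas phase, unless something else is named, and a barrier is counted from the separated molecules. What does it cost to bend each partner into shape? The electronic distortion energy of partner B at B3LYP-D3(BJ)/def2-SVP in the gas phase, 3.2 kcal/mol, is smaller than that of partner A, 10.3 kcal/mol. Against that cost stands an electronic interaction energy of -13.2 kcal/mol between the two distorted partners at the transition state at B3LYP-D3(BJ)/def2-SVP in the gas phase.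

How high is the climb, and how much does the answer depend on the method? On the geometries optimised at B3LYP-D3(BJ)/def2-SVP, the saddle point's and those of the minima on both sides, the barrier in electronic energy above the separated molecules in the gas phase comes to 7.9 kcal/mol at B3LYP/6-31G(d), 6.2 kcal/mol at M06-2X/def2-TZVP, 6.2 kcal/mol at ωB97X-D/6-311+G(d,p) and 5.3 kcal/mol at ωB97M-V/def2-TZVP. The blind forecast of 9.0 kcal/mol for the barrier in electronic energy above the separated molecules at ωB97M-V/def2-TZVP//B3LYP-D3(BJ)/def2-SVP in the gas phase came out 3.7 kcal/mol too high.

Where does the step end? The calculation closes it with a reaction energy in electronic energy between the separate, relaxed molecules of the two sides at ωB97M-V/def2-TZVP//B3LYP-D3(BJ)/def2-SVP in the gas phase that comes to -53.5 kcal/mol.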